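The reaction as drawn is `COc1ccc(/[CH:3]=[CH:9]/[CH2:2][N:6]=[N+:4]=[N-:7])cc1>>COc1ccc([C@H:3]([CH:9]=[CH2:2])[N:7]=[N+:4]=[N-:6])cc1`. Take the groups atom by atom. In the reactant `COc1ccc(/[CH:3]=[CH:9]/[CH2:2][N:6]=[N+:4]=[N-:7])cc1`, C3 carries one hydrogen and a benzene ring, and that six-membered ring bears a methoxy group on the carbon opposite the chain. C9, the next carbon along, carries one hydrogen and has only its two carbon neighbours besides. The double bond between C9 and C3 is drawn trans, with the ring directly on one end. C2 is a methylene carbon with two hydrogens, and it carries the azide through N6. The azide is a chain of three nitrogens: N6 is bonded to carbon, N4 in the middle has the formal plus charge, and N7 is the free end with the formal minus charge.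

In the product `[CH2:2]=[CH:9][C@H:3]([N:7]=[N+:4]=[N-:6])c1ccc(OC)cc1`, C3 keeps its hydrogen and the ring with the methoxy group, and it also carries the azide, now through N7. Its fourth group is a vinyl group made of C9 and C2, with C2 a bare terminal methylene. C3 therefore has four different groups on it and is drawn with one configuration, whereas the reactant has no stereocentre. The ring now stands one carbon away from the double bond, with C3 between them.

As drawn, from left to right, this step is a [3,3]-sigmatropic shift of an allylic azide (Winstein rearrangement).

Here is the account of the bonds. N7-C3 forms and N6-C2 breaks, so one bond forms and one breaks. C2-C9 rises to a double bond, and C9-C3 drops to a single bond. The double bond has thus shifted from the ring end of the three-carbon unit to its far end, and the azide has shifted from C2 to C3, bonded through its other terminal nitrogen. The azide is drawn the same way on both sides, as a chain with two double bonds and the plus charge on N4. The labels alone tell its ends apart: N6 is the free end in the product, where N7 was the free end in the reactant. Reactant and product are isomers, with the same atoms in a new order. The atoms that the step touches are three carbons, C3, C9 and C2, and three nitrogens, N7, N4 and N6, and the ring and its methoxy group are drawn alike on both sides.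

At B3LYP-D3(BJ)/def2-SVP in the gas phase: electronic energies, counted from the minimum at the reactant end of the path; a bond's progress is the share made of its change in Wiberg bond order between the path's two ends. This step's barrier is 24.6 kcal/mol and its reaction energy +5.2 kcal/mol. The saddle point has N7-C3 at 2.17 Å (bond order 0.32) and N6-C2 at 2.29 Å (bond order 0.25). At the saddle point the two forming and breaking bonds have come 54% of their way on the mean; its class, 47 steps computed alike, has a median of 53%, with eight of ten from 50% to 54%: this step lies at the upper edge of that span, within a point of its end. Of these steps the half with a reaction energy of +3.7 kcal/mol or under has its saddle points at a median of 50%, the other half at 54%: in this class the bonds have come less far at the saddle points of the less uphill steps; this step is of the more uphill half. Its class beside two others computed alike, in the order of their median reaction energies; each gives that median and the median of how far the bonds have come at the saddle points: 112 steps of the kind an addition of a singlet carbene to an alkyne (a cyclopropene forms): -65.7 kcal/mol, 25%; 216 steps of the kind a four-electron ring opening of a 2H-oxete: -27.6 kcal/mol, 48%; this step's own class, 47 steps: +3.7 kcal/mol, 53%. Of every 100 steps of this step's class 0 have the bond in N7-C3's place further along at the saddle point, 94 the one in N6-C2's place, and in 6 the two are level or no call can be made; in this step N6-C2 is the further along. Within 3 points of the median of this step's class: there lie eight of ten or more of its steps, and so much a next step of the class has to allow for; less far the less uphill that next step is.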